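`C=[C:9](C)[N+:1](=C)/C(N)=[C-:2]/C`

Take the two bonds C2-C9 and C9-N1, and look for them in this reaction: `C=[C:9](C)[N+:1](=C)/C(N)=[C-:2]/C>>C=[C:9](C)/[C:2](C)=C(/N)[N:1]=C`. A class here gathers steps in which the same bonds change; in this step a carbon-carbon bond forms and a carbon-nitrogen bond breaks; its fellow members are steps that start from one molecule, from a public data set, recomputed here. In the steps of one class the same bonds change and the same ones share an atom; the members have at most 10 non-hydrogen atoms.

What do you have in front of you? One molecule with two formal charges: plus on N1, minus on C2. Start at N1. You see three neighbours there: a methylene carbon held by a double bond, C9 held by a single bond, and a carbon that bears an amino group. That amino-bearing carbon is joined by a double bond to C2. And what does C2 carry? A methyl group and the formal negative charge, with no hydrogen as drawn. Now look at C9: it bears a methyl group, a methylene end held by a double bond, and its single bond to N1. What has to happen? C9-N1 breaks, and C2-C9 forms. In the product, C2 holds the new bond to C9 and has no formal charge, while N1 is a neutral nitrogen with two neighbours, the methylene carbon and the amino-bearing carbon.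

On geometries from B3LYP-D3(BJ)/def2-SVP throughout: electronic energies in the gas phase, with barriers from the minimum at the reactant end of the path. +1.2 kcal/mol: by so much this step's barrier moves from B3LYP-D3(BJ)/def2-SVP, 11.0 kcal/mol, to ωB97M-V/def2-TZVP, 12.2 kcal/mol. Over 155 steps of the class, computed alike, that change has a median of +0.3 kcal/mol; its middle eight tenths run from -5.1 kcal/mol to +6.3 kcal/mol: this step lies inside that span. In the median the class hardly moves, by +0.3 kcal/mol: what matters is the allowance; take the barrier at B3LYP-D3(BJ)/def2-SVP of a next step computed alike and add the median of its class; the barrier at ωB97M-V/def2-TZVP should lie within 6.0 kcal/mol of that: it held in eight of ten or more of these steps. This step itself: 11.0 kcal/mol at B3LYP-D3(BJ)/def2-SVP against 12.2 kcal/mol at ωB97M-V/def2-TZVP, 1.2 kcal/mol apart; with the median added 11.3 kcal/mol, 0.9 kcal/mol apart: within the allowance. The 155 steps counted include this step.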